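The first thought on seeing these structures goes to the ring, which gives up two adjacent nitrogen atoms: `C[n:4]1[n:8][n:5][c:6](-c2ccc(C3CCC3)cc2)[n:1]1>>C[N-:4][N+:1]#[C:6]c1ccc(C2CCC2)cc1.[N:8]#[N:5]`. As drawn, from left to right, this step is a loss of dinitrogen from a 2,5-disubstituted tetrazole to a nitrile imine. Read atom by atom, the ring runs N4, N8, N5, C6, N1 and back to N4. N4 carries the methyl group and C6 carries a phenyl ring, and the cyclobutyl group stands at the para position of that phenyl ring. Two bonds break, C6-N5 and N4-N8. N5 and N8, already bonded to each other, leave as dinitrogen. What remains is the open chain N4, N1, C6, drawn with a negative formal charge on N4, a positive formal charge on N1 and a triple bond between N1 and C6.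

From these structures alone, the forecaster reasoned that the price of the step would be the loss of the tetrazole ring and the making of a high-energy dipole. It reasoned that the gain would come from the great stability of dinitrogen. The forecaster expected the aryl group to conjugate with the forming dipole and to lower the energy of a transition state already resembling it. The para cyclobutyl group should help only marginally. The forecaster argued that both ring bonds would have to stretch a long way before the triple bonds of the products were well developed, and that this stretching would be what the barrier pays for. The forecaster mistakenly judged the carbon-nitrogen bond to be the weaker of the two breaking bonds, though a nitrogen-nitrogen bond is normally the weaker. From that judgement, it expected the carbon-nitrogen bond to be stretched further at the transition state than the nitrogen-nitrogen bond. The forecaster assumed an endothermic step. It concluded that the transition state should lie late along the path.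

Now the calculation. For the energies, energies are given in free energy (harmonic, 1 atm) at PBE0-D3(BJ)/def2-TZVP//B3LYP-D3(BJ)/def2-SVP in the gas phase, unless something else is named, and a barrier is counted from the reactant at its lowest located minimum. The balance of the two sides is a reaction energy in free energy (harmonic, 1 atm) between the separate, relaxed molecules of the two sides at PBE0-D3(BJ)/def2-TZVP//B3LYP-D3(BJ)/def2-SVP in the gas phase that comes to 15.8 kcal/mol. For the climb to the saddle point, the calculation gives a 45.6 kcal/mol barrier in free energy (harmonic, 1 atm) above the reactant at its lowest located minimum at PBE0-D3(BJ)/def2-TZVP//B3LYP-D3(BJ)/def2-SVP in the gas phase. The blind forecast of 39.0 kcal/mol for the barrier in free energy (harmonic, 1 atm) above the reactant at its lowest located minimum at PBE0-D3(BJ)/def2-TZVP//B3LYP-D3(BJ)/def2-SVP in the gas phase lies 6.6 kcal/mol under the calculated value.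

The saddle point itself has a single imaginary frequency of 409i cm-1, and the path has a single stage. The geometry of the ring opening begins with C6-N5 measuring 1.36 Å at the reactant end of the path and goes on to C6-N5 measuring 1.83 Å at the transition state. The forecast of 2.08 Å for C6-N5 is 0.25 Å longer than the calculated value. The other breaking bond shows N4-N8 measuring 1.33 Å at the reactant end of the path and then N4-N8 measuring 2.14 Å at the transition state. The forecast of 1.88 Å for N4-N8 is 0.26 Å shorter than the calculated value. The guess that C6-N5 would be stretched further than N4-N8 at the transition state does not hold. In the motion across the saddle point, C6-N5 makes up 78% of the stretching of the two breaking bonds in the imaginary mode, and N4-N8 makes up 22% of the stretching of the two breaking bonds in the imaginary mode.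

How far the bonds have come is a question of bond order and charge, and here the charges are IAO charges and the bond orders are of Wiberg's kind, in the IAO basis, at B3LYP-D3(BJ)/def2-SVP. The optimised structure of the saddle point has a bond order of 0.50 for C6-N5 at the transition state and a bond order of 0.34 for N4-N8. The bonds of the nitrile imine and of dinitrogen carry a bond order of 1.86 for C6-N1 and a bond order of 2.51 for N8-N5. For the atom bearing the methyl group, the calculation has N4 with a charge of 0.15 e at the reactant end of the path and N4 with a charge of -0.17 e at the transition state. For the departing atom on the carbon side it has N5 with a charge of -0.22 e at the reactant end of the path and N5 with a charge of -0.07 e at the transition state. C6-N5 has covered 63% of the way to its product bond order, and N4-N8 has covered 74% of the way to its product bond order. On average the two breaking bonds stand at 69% of their change in bond order. The blind forecast that the transition state would be late holds: this is a late transition state. For steps of this kind the more reliable ωB97M-V/def2-TZVP puts the reaction energy about 4 kcal/mol lower than PBE0-D3(BJ)/def2-TZVP does, which would make it about +12 kcal/mol in free energy for this step.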